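`CC[N:2]=[N+:6]=[N-:7].C[C:5]#[C:1]c1cccnc1`

Let's begin with the drawing. On the left you have an azide, a chain of three nitrogens: N2 at its inner end carries an ethyl group, N6 in the middle has the formal plus charge, and N7 at the outer end has the formal minus charge. Its partner is an alkyne in which C1 bears a pyridine ring and C5 bears a methyl group. Here is the whole step: `CC[N:2]=[N+:6]=[N-:7].C[C:5]#[C:1]c1cccnc1>>CC[n:2]1[n:6][n:7][c:5](C)[c:1]1-c1cccnc1`.

As drawn, from left to right, this step is a 1,3-dipolar cycloaddition of an azide to an alkyne.

Now compare the two sides, and you see that two bonds form, N2-C1 and N7-C5. The ethyl group stays on N2, the methyl group stays on C5 and the pyridine ring stays on C1, so in the product the nitrogen with the ethyl group and the carbon with the pyridine ring are neighbours. The product as drawn has a ring of five atoms. Going round it, you meet N2, N6, N7, C5 and C1. In the azide, N2-N6 and N6-N7 are drawn as double bonds, and in the alkyne, C1-C5 is drawn as a triple bond; these pairs of atoms stay bonded in the ring.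

Take down the conventions now, and then we can walk along the path. Unless something else is named, an energy here is an electronic energy at B3LYP-D3(BJ)/def2-SVP in the gas phase, and a barrier is counted from the complex of the two partners. Bond orders are Wiberg bond orders in the IAO basis. What stays open for you is where the transition state lies, how far the forming bonds have come there and how high the barrier stands.

Put your finger on N2 and C1, then on N7 and C5: at 3% of the stretch of the path in which the bonds change the electronic energy at B3LYP-D3(BJ)/def2-SVP in the gas phase is 15.4 kcal/mol above the complex of the two partners, with N2-C1 at 2.47 Å (bond order 0.07), N7-C5 at 2.48 Å (0.08).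

Where does the transition state lie? The transition state lies at 29% of the stretch of the path in which the bonds change.

How far have N2-C1 and N7-C5 come there? The two forming bonds have made 22% of their change in bond order at the transition state, on average: by that measure (under 40% early, over 60% late) it is early; where it lies on the way, in per cent of the stretch, is another measure.

And how high is the climb to it? The calculation gives a barrier in electronic energy above the complex of the two partners at B3LYP-D3(BJ)/def2-SVP in the gas phase that comes to 21.7 kcal/mol. Right beside it stands a barrier in electronic energy above the complex of the two partners at ωB97M-V/def2-TZVP//B3LYP-D3(BJ)/def2-SVP in the gas phase that comes to 25.0 kcal/mol.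

Along the path the bonds change in one stage.

Stay with N2 and C1, and with N7 and C5: at 76% of the stretch of the path in which the bonds change the electronic energy at B3LYP-D3(BJ)/def2-SVP in the gas phase is 19.4 kcal/mol below the complex of the two partners, with N2-C1 at 1.73 Å (bond order 0.87), N7-C5 at 1.56 Å (1.03).

At 76% of that stretch the path is not yet at its end: the energy there lies 44.7 kcal/mol above the minimum at the product end of the path. The step carries a reaction energy in electronic energy between the minima at the two ends of the path at B3LYP-D3(BJ)/def2-SVP in the gas phase that comes to -64.1 kcal/mol.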